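`CC(C)CN=[C:8]=[N:2]C.[O:4]=[CH:3][OH:7]`

A methyl group sits on N2 of the carbodiimide, and the central carbon C8 stands between N2 and a second nitrogen, which carries an isobutyl group. In the acid, C3 bears a single hydrogen, the doubly bonded oxygen O4 and the hydroxyl oxygen O7, whose hydrogen is H7. The step as drawn is `CC(C)CN=[C:8]=[N:2]C.[O:4]=[CH:3][OH:7]>>CC(C)C/N=[C:8](/[NH:2]C)[O:4][CH:3]=[O:7]`. The step drawn here, read from left to right, is an addition of a carboxylic acid to a carbodiimide over a ring of six, giving the O-acylisourea. The left side holds two molecules, the carbodiimide `C[N:2]=[C:8]=NCC(C)C` and formic acid `[O:4]=[CH:3][OH:7]`; the right side holds one, the O-acylisourea `C[NH:2]/[C:8](=N/CC(C)C)[O:4][CH:3]=[O:7]`. Two bonds are new on the product side: N2-H7 and C8-O4. One bond is gone, O7-H7, as H7 passes from O7 to N2. N2-C8 drops to a single bond. O4-C3 also drops to a single bond, and C3-O7 rises to a double bond. In the product, C8 bears three neighbours: O4, N2 and, through a double bond, the nitrogen with the isobutyl group. N2 carries the former H7 beside its methyl group, and O4 links C8 to C3, which now forms a formyl group with O7.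

Reaction energies are differences between the separate, relaxed molecules of the two sides; the energies are electronic, in the gas phase; both levels are run on one set of geometries, from B3LYP-D3(BJ)/def2-SVP. For this step the calculation gives a reaction energy of -17.2 kcal/mol at M06-2X/def2-TZVP and of -17.9 kcal/mol at ωB97M-V/def2-TZVP: the reaction energy shifts by -0.7 kcal/mol. In this class, with 71 steps counted, the median shift is -1.1 kcal/mol, with eight of ten between -1.4 kcal/mol and -0.8 kcal/mol; not among those counted, this step lies over that span. For a further step in this class, take 1.1 kcal/mol off its reaction energy at M06-2X/def2-TZVP to estimate the one at ωB97M-V/def2-TZVP, usually to within 0.3 kcal/mol, as far as that span reaches from the median; the margin is on the shift between the two levels alone, not on how accurate either level is. Worked on this step, -17.2 kcal/mol less 1.1 kcal/mol makes -18.3 kcal/mol, where ωB97M-V/def2-TZVP gives -17.9 kcal/mol, 0.4 kcal/mol away, outside the margin; if the 1.1 kcal/mol is left out, the gap comes to 0.7 kcal/mol.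

How often such an estimate holds was counted on some computed cases of the class; for further cases it may hold less often.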